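Look at what sits on the reacting atoms in the drawing: `CO[B:2](OC)[CH2:8][C:9]#[C:7]C(F)(F)F.[CH2:3]=[O:5]>>CO[B:2](OC)[O:5][CH2:3][C:7](C(F)(F)F)=[C:9]=[CH2:8]`. The step drawn here, read from left to right, is a propargylboration of an aldehyde, in which the far end of the triple bond takes the carbonyl carbon over a ring of six.

In the boron compound, B2 carries two methoxy groups and the methylene carbon C8. C8 has two hydrogens and is joined to C9, one end of the triple bond. The other end, C7, carries a trifluoromethyl group. The second molecule on the left is formaldehyde, with two hydrogens on C3 and a double bond from C3 to O5. On the product side stands one molecule, an allene, whose two double bonds run from C8 through C9 to C7. C7 bears the trifluoromethyl group and C3, a methylene carbon bound to O5. O5 is bound to B2, which has three oxygens around it, O5 and two methoxy oxygens, and no carbon. Two bonds are new: C7-C3 forms and B2-O5 forms. C8-B2 breaks, as B2 passes from C8 to O5. C9-C8 rises to a double bond. O5-C3 drops to a single bond. C7-C9 is drawn triple in the boron compound and double in the allene.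

A reaction energy is the difference between the separate, relaxed molecules of the two sides; the geometries come from B3LYP-D3(BJ)/def2-SVP and stay the same at both levels; electronic energies in the gas phase are used throughout. This step's reaction energy is -54.7 kcal/mol at M06-2X/def2-TZVP and -52.2 kcal/mol at ωB97M-V/def2-TZVP: the reaction energy shifts by +2.5 kcal/mol. In this class, with 34 steps counted, the shift has a median of +1.7 kcal/mol, eight of ten from +1.4 kcal/mol to +2.3 kcal/mol; this step is among those counted and lies over that span. On a further step of the class, add 1.7 kcal/mol to the value at M06-2X/def2-TZVP, and the result estimates that step's reaction energy at ωB97M-V/def2-TZVP, with a margin of 0.6 kcal/mol (how far that span reaches from its median); such a margin covers the move from one level to the other and says nothing of the error left at the second. For this step the rule yields -54.7 kcal/mol plus 1.7 kcal/mol, that is -53.0 kcal/mol; the value computed at ωB97M-V/def2-TZVP is -52.2 kcal/mol; the difference, 0.8 kcal/mol, is outside the margin.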